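Which groups sit on or next to the reacting atoms in `N#Cc1ccc([N+:6]([CH-:3][CH:5]=[CH2:2])=[CH2:8])cc1>>N#Cc1ccc([N:6]2[CH:3]=[CH:5][CH2:2][CH2:8]2)cc1`? N6 bears a benzene ring with a cyano group para to it, and N6 carries the formal positive charge. Next to it, C3 carries the formal negative charge and one hydrogen. C8 and C2 are both unsubstituted methylene ends, each with two hydrogens.

The step drawn here, read from left to right, is a 1,5-electrocyclisation of a C-vinyl azomethine ylide.

What is each molecule? The reactant `[CH2:2]=[CH:5][CH-:3][N+:6](=[CH2:8])c1ccc(C#N)cc1` is an open chain running from C8 through N6, C3 and C5 to C2, with its two ends unconnected. The product `N#Cc1ccc(N2C=CCC2)cc1` holds a five-membered ring of one nitrogen and four carbons, and it bears no formal charges.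

Which bond is new on the product side? C8-C2 forms, joining the two methylene ends and closing the chain on itself.

Which bonds are gone? No pair of atoms in the drawing loses its connection outright. What disappears are two double bonds of the reactant: N6-C8 drops to a single bond, and C5-C2 drops to a single bond. Between them, C3-C5 rises to a double bond.

In this class one molecule becomes another; both reaction energies are taken between the reactant and the product, each at its lowest located minimum, the reactant side's energy being taken off the product side's; everything here is at B3LYP-D3(BJ)/def2-SVP in the gas phase, the geometries and harmonic frequencies too. A correction of +2.7 kcal/mol leads from this step's reaction energy of -46.4 kcal/mol in electronic energy to -43.7 kcal/mol with zero-point energy. The correction is a change in zero-point energy, the energy that every vibration keeps even at absolute zero: as many molecules leave as entered, and what changes is how stiff the vibrations are. Over all 14,077 computed steps in which one molecule becomes another, whatever their class, none larger than 26 non-hydrogen atoms, the middle one of the corrections is 0.0 kcal/mol; four in five stay between -0.9 kcal/mol and +1.8 kcal/mol; without a class to go by, the estimate is the electronic reaction energy itself, give or take 1.8 kcal/mol. Within the class, over 124 counted steps, the correction has its median at +2.1 kcal/mol; +1.8 kcal/mol to +2.5 kcal/mol holds four of five; this step's own correction lies over that range. The class's rule gives a further step's reaction energy with zero-point energy as its electronic reaction energy plus 2.1 kcal/mol, give or take 0.4 kcal/mol (how far that range reaches from its median); the two margins come from how far the corrections scatter; the error of the level itself is in neither. Here the rule by the count of molecules leaves -46.4 kcal/mol as it stands, and the calculation gives -43.7 kcal/mol: a gap of 2.7 kcal/mol, outside that rule's margin of 1.8 kcal/mol. With the class's median instead, -46.4 kcal/mol plus 2.1 kcal/mol makes -44.3 kcal/mol, 0.6 kcal/mol away from the computed -43.7 kcal/mol, outside the class's margin of 0.4 kcal/mol; here the class's rule comes nearer.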